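The 3-methoxyphenyl member: `COc1cccc([C:3]2=[C:8](C(F)(F)F)[CH2:4][C:2](=[O:5])[CH2:7]2)c1>>COc1cccc([C:3]([C:8](C(F)(F)F)=[CH2:4])=[CH2:7])c1.[C-:2]#[O+:5]`

The (trimethylsilyl)methyl member: `C[Si](C)(C)C[C:3]1=[C:8](C(F)(F)F)[CH2:4][C:2](=[O:5])[CH2:7]1>>C[Si](C)(C)C[C:3]([C:8](C(F)(F)F)=[CH2:4])=[CH2:7].[C-:2]#[O+:5]`

The two reactions shown share their class: either one, taken from left to right as drawn, is a cheletropic loss of carbon monoxide from a cyclic ketone to a diene.

The 3-methoxyphenyl member and the (trimethylsilyl)methyl member share one core on the left-hand side: a five-membered ring of C2, C4, C8, C3 and C7, with the ketone carbon C2 double-bonded to O5, a ring double bond between C3 and C8, and a trifluoromethyl group on C8. C4 and C7 are the two ring methylene carbons on either side of C2. Each left-hand side is a single molecule. Each right-hand side is two molecules: an open-chain diene and carbon monoxide, which is made up of C2 and O5. The C4-C2 bond breaks. The C7-C2 bond breaks, and the ring is gone. C4-C8 rises to a double bond. C3-C7 rises to a double bond. C8-C3 drops to a single bond. C2-O5 rises to a triple bond. The diene chain runs C7, C3, C8, C4, with methylene ends at C7 and C4.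

The one group that is changed stands on C3, an atom whose bonds change, on both sides: a ring carbon next to C7 on the left, an inner diene carbon on the right. The 3-methoxyphenyl member has a benzene ring carbon bound to C3, with the methoxy group further off, meta to that carbon. The (trimethylsilyl)methyl member has a methylene carbon bound to C3, with the silicon one atom further off.

The four numbers rest on the structures optimised at B3LYP-D3(BJ)/def2-SVP; reaction energies are ranked with their signs, the more negative being the lower, and not ranked at 1.0 kcal/mol or less apart; either member's reaction energy is a difference between the separate, relaxed molecules of the two sides: right-hand side less left-hand side; only the level changes; the reaction energies stay electronic and in the gas phase.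

The reaction energies at B3LYP/def2-SVP are 29.9 kcal/mol (the 3-methoxyphenyl member) and 32.2 kcal/mol (the (trimethylsilyl)methyl member), so that the 3-methoxyphenyl member lies 2.3 kcal/mol lower.

Taken at B3LYP-D3(BJ)/def2-SVP, the reaction energy is 33.1 kcal/mol in the 3-methoxyphenyl member's case and 34.9 kcal/mol in the (trimethylsilyl)methyl member's: a difference of 1.8 kcal/mol, and the 3-methoxyphenyl member lies lower.

On paper, the (trimethylsilyl)methyl member's reaction forwards and the 3-methoxyphenyl member's backwards add up to an exchange, whose energy is the (trimethylsilyl)methyl member's reaction energy less the 3-methoxyphenyl member's.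

The step from B3LYP/def2-SVP to B3LYP-D3(BJ)/def2-SVP changes the reaction energy of the 3-methoxyphenyl member by +3.2 kcal/mol and that of the (trimethylsilyl)methyl member by +2.7 kcal/mol; the difference reads +2.3 kcal/mol at B3LYP/def2-SVP and +1.8 kcal/mol at B3LYP-D3(BJ)/def2-SVP and so changes by 0.5 kcal/mol.

For this class the count runs over 320 pairs, which draw on 264 reactions: the median shift of a reaction energy is 3.9 kcal/mol in size, the median change of a difference 0.2 kcal/mol; eight in ten differences change by 0.4 kcal/mol or less; 192 pairs can be ranked at B3LYP/def2-SVP, and at B3LYP-D3(BJ)/def2-SVP the ranking is unchanged in 178, reversed in none and lost, as too close, in 14; the pairs counted for the class include this pair.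

For one more pair from the class, take the difference as it stands at B3LYP/def2-SVP and use that value at B3LYP-D3(BJ)/def2-SVP: eight pairs out of ten stay within 0.4 kcal/mol; in 178 of the 192 ranked pairs the lower member stays the same; single reaction energies are shifted at least twice as much, 3.9 kcal/mol against 0.2 kcal/mol in the median; agreement between the two settings is counted; the accuracy of either level is a separate matter.

This pair's own difference changes by 0.5 kcal/mol between the two settings, outside the rule's 0.4 kcal/mol; and the 3-methoxyphenyl member keeps the lower reaction energy from B3LYP/def2-SVP to B3LYP-D3(BJ)/def2-SVP.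

How often such an estimate holds was counted on some computed cases of the class; for further cases it may hold less often.

The reaction energies are better taken from ωB97M-V/def2-TZVP, which on the same geometries gives +26.3 kcal/mol for the 3-methoxyphenyl member and +29.5 kcal/mol for the (trimethylsilyl)methyl member.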